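`Br[C:4]#[N+:2][O-:9].CC(=O)C1=CC(=O)[CH:6]=[CH:3]C1=O`

On the alkene side, C3 and C6 each carry one hydrogen, and each sits right beside a ring ketone carbon. The ketone carbon beside C3 is bonded to the ring carbon that bears the acetyl group; the ketone carbon beside C6 is bonded to the ring carbon that bears a hydrogen. On the other partner, bromine sits directly on C4, N2 is the middle atom of the chain, and O9 is its end atom.

So the two molecules are these. `Br[C:4]#[N+:2][O-:9]` is bromonitrile oxide, a chain of C4, N2 and O9 with the formal positive charge on N2 and the formal negative charge on O9. `CC(=O)C1=CC(=O)[CH:6]=[CH:3]C1=O` is an acetylbenzoquinone: a six-membered carbon ring with two ketone groups opposite each other and two ring double bonds. One of those double bonds carries the acetyl group, and the other, with a hydrogen on each of its carbons, joins C3 and C6.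

The whole change as drawn is `Br[C:4]#[N+:2][O-:9].CC(=O)C1=CC(=O)[CH:6]=[CH:3]C1=O>>CC(=O)C1=CC(=O)[C@@H:6]2[O:9][N:2]=[C:4](Br)[C@@H:3]2C1=O`. Two bonds form: C4-C3 joins the carbon end of the chain to C3, and O9-C6 joins the oxygen end to C6. C3-C6 drops to a single bond. C4-N2 is drawn triple in the reactant and double in the product.

The product is `CC(=O)C1=CC(=O)[C@@H:6]2[O:9][N:2]=[C:4](Br)[C@@H:3]2C1=O`. It has two rings: a new five-membered isoxazoline ring, fused to the old six-membered ring through a shared carbon-carbon bond. The bromine stays on C4, and the hydrogens stay on C3 and C6. The acetyl group stays on the remaining ring double bond, and the two ring ketone groups stay beside C3 and C6.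

This reaction's class has a card, which rests on 54 reactions of our own computing; each is, as drawn, a 1,3-dipolar cycloaddition of a nitrile oxide to an alkene, and has a path that joins its two ends; all of them pair a nitrile oxide with a doubly activated cyclic alkene. Energies are electronic energies at ωB97M-V/def2-TZVP//B3LYP-D3(BJ)/def2-SVP in the gas phase; a barrier counts from the separated molecules. From 5.1 kcal/mol to 12.6 kcal/mol run the middle eight tenths of the card's barriers; the median of all is 7.4 kcal/mol. How far such an estimate carries, the members show: left out in turn and given the median of the others, they are missed by 2.3 kcal/mol on the mean; for 56% of them the estimate lies within two kcal/mol. Left out in its turn, this reaction is given 7.5 kcal/mol. The barrier from the calculation itself is 6.8 kcal/mol. Among the card's barriers this one lies inside the span that holds eight of ten. The estimate is 0.7 kcal/mol too high; this miss is smaller than the card's mean error, 2.3 kcal/mol. At the saddle point, C4-C3 measures 2.11 Å to 2.24 Å in eight of ten of the card's reactions, 2.16 Å by the card's estimate and 2.21 Å in the calculation; O9-C6 measures 2.20 Å to 2.38 Å in eight of ten of the card's reactions, 2.29 Å by the card's estimate and 2.31 Å in the calculation. The saddle point is early, judged by how far the bond changes have come.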